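`CS[C:2]([O:7][CH2:5][C:9](F)=[CH2:4])=[S:6]`

The bond to be made is S6-C4 and the bond to be broken is O7-C5, as drawn in `CS[C:2]([O:7][CH2:5][C:9](F)=[CH2:4])=[S:6]>>CS[C:2](=[O:7])[S:6][CH2:4][C:9](F)=[CH2:5]`. The step drawn here, read from left to right, is a concerted [3,3] rearrangement of an O-allylic thiono compound to the S-allylic thiolo compound. In the reactant, C2 carries a double bond to S6, a single bond to O7 and a methylthio group. O7 is joined to the methylene carbon C5, and C5 to C9, which bears a fluorine atom and a double bond to the terminal methylene carbon C4. On the heteroatom side of the chain, S6-C2 drops to a single bond and C2-O7 rises to a double bond; on the carbon side, C9-C4 drops to a single bond and C5-C9 rises to a double bond. The product has a carbonyl group at C2, which now bears two sulfur atoms; S6 bears the methylene carbon C4, and C5 is now the terminal methylene carbon of the double bond to C9. B3LYP-D3(BJ)/def2-SVP for energies, geometries and harmonic frequencies alike, an ideal gas at 298.15 K and 1 atm; in this class one molecule passes through the saddle point, and barriers count from the reactant at its lowest located minimum. The transition state computed for this step is a boat. To reach a free energy of activation the electronic barrier is corrected for zero-point energy, for thermal enthalpy and, through minus the temperature times its change, for entropy. This step's barrier goes from 28.8 kcal/mol in electronic energy to 27.7 kcal/mol in free energy: by -1.1 kcal/mol. 236 of this class's steps give a median correction of -0.9 kcal/mol; their middle four fifths span -1.6 kcal/mol to -0.1 kcal/mol; the step told here lies inside that range. Taking 0.9 kcal/mol off the electronic barrier of each of these steps gave the one in free energy to within 0.8 kcal/mol in at least four cases in five: the margin to keep. Checked on this step itself: 27.9 kcal/mol from the rule, 27.7 kcal/mol from the calculation, a distance of 0.2 kcal/mol, inside the margin.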